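`N[c:9]1o[cH:5][c:6](O)[c:4]1N`

Which bonds have to be made and broken among C9, C5, C6 and C4? Take the step as drawn: `N[c:9]1o[cH:5][c:6](O)[c:4]1N>>N[C@:9]12O[C@H:5]1[C:6](O)=[C:4]2N`. This step is classed by the bonds that change in it: a carbon-carbon bond forms, an aromatic carbon-carbon bond becomes a double bond, two aromatic carbon-carbon bonds become single bonds and two aromatic carbon-oxygen bonds become single bonds; the other members are steps that start from one molecule, taken from a public data set and computed anew, that share this pattern. In the steps of one class the same bonds change and the same ones share an atom; the members have at most 10 non-hydrogen atoms. Start with what you have in hand. The reactant is a substituted furan, and its five-membered ring runs from the oxygen through C9, C4, C6 and C5 and back to the oxygen. What sits on those atoms? C9 and C4 each carry an amino group, C6 carries a hydroxyl group, and C5 carries a hydrogen. Which two atoms have to be joined? They are C9 and C5, the two carbons flanking the ring oxygen. In this step C9-C5 forms. C9-C4 drops to a single bond, C6-C5 drops to a single bond, and C6-C4 rises to a double bond. What do you get? You get a fused bicyclic product, in which the new bond is shared by two rings: a three-membered ring of C9, C5 and the oxygen, and a four-membered carbon ring of C9, C5, C6 and C4. C9 now bears its amino group, the oxygen, C4 and C5, while C5 bears its hydrogen, the oxygen, C6 and C9. C6 and C4 are the two ends of the new double bond, C6 with the hydroxyl group and C4 with the amino group. In this class one molecule passes through the saddle point; its barriers here are measured from the minimum at the reactant end of the path, at B3LYP-D3(BJ)/def2-SVP, on that level's own geometries and harmonic frequencies, the gas ideal at 1 atm, 298.15 K. Zero-point energy, thermal enthalpy and entropy all change on the way up; the first two changes, and minus the temperature times the third, make the electronic barrier a free energy of activation. For this step the calculation gives 78.4 kcal/mol in electronic energy and 76.2 kcal/mol in free energy: its correction is -2.2 kcal/mol. Over 57 counted steps of the class: a median correction of -2.7 kcal/mol, -3.5 kcal/mol to -1.8 kcal/mol for four in five; this step's correction lies inside that range. With 2.7 kcal/mol taken off, the electronic barrier met the barrier in free energy within 0.9 kcal/mol in at least four of five counted steps; the same serves for a further step of the class. On this step the rule predicts 75.7 kcal/mol, the calculation finds 76.2 kcal/mol, 0.5 kcal/mol away, inside the margin.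

How often such an estimate holds was counted on some computed cases of the class; for further cases it may hold less often.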